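Bonds to make and break, read off `N#CC[N:6]=[N+:4]=[N-:2].C[C:8]#[CH:5]>>C[c:8]1[n:2][n:4][n:6](CC#N)[cH:5]1`: N6-C5 and N2-C8 form, and none breaks. As drawn, from left to right, this step is a 1,3-dipolar cycloaddition of an azide to an alkyne.

Left side, two molecules. `N#CC[N:6]=[N+:4]=[N-:2]` is an organic azide, a chain of three nitrogens running N6, N4, N2, drawn with a formal plus on N4 and a formal minus on N2; a cyanomethyl group sits on N6. `[CH:5]#[C:8]C` is propyne, with C5 as the terminal alkyne carbon carrying its hydrogen and C8 as the internal alkyne carbon carrying the methyl group.

Right side, one molecule: `C[c:8]1[cH:5][n:6](CC#N)[n:4][n:2]1`, a triazole with a five-membered ring made of N2, N4, N6, C5 and C8. N6-C5 joins the nitrogen carrying the cyanomethyl group to the carbon carrying hydrogen. N2-C8 joins the negative end of the azide to the carbon carrying methyl. C5-C8, drawn triple in propyne, is a ring bond in the triazole. The product is drawn with formal charges on none of its atoms.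

A reaction energy here is the product side's energy less the reactant side's, taken between the separate, relaxed molecules of the two sides; everything here is at B3LYP-D3(BJ)/def2-SVP in the gas phase, the geometries and harmonic frequencies too; in this class two molecules become one. The correction of this step is +5.1 kcal/mol: its reaction energy is -73.3 kcal/mol in electronic energy and -68.2 kcal/mol with zero-point energy. Every vibration keeps some energy even at absolute zero, its zero-point energy; where two molecules join, part of their translation and rotation turns into new vibrations, which add to the product side's zero-point energy. Leaving the class aside and counting all 22,029 computed steps in which two molecules become one, none larger than 28 non-hydrogen atoms, the corrections centre on a median of +4.5 kcal/mol, with four in five between +3.4 kcal/mol and +5.6 kcal/mol; for a similar step of a class not counted here: add 4.5 kcal/mol to its electronic reaction energy; margin 1.1 kcal/mol. That margin comes from the classes counted, most of them cycloadditions, and holds less often outside them. For the 427 steps counted in this class alone the correction has a median of +4.9 kcal/mol and spans +4.3 kcal/mol to +5.3 kcal/mol in four cases of five; this step lies inside that range. For a further step of the class: add 4.9 kcal/mol to its electronic reaction energy to obtain the one with zero-point energy; margin 0.6 kcal/mol, that range's farthest reach from its median; such a margin covers the correction alone and says nothing of how accurate either reaction energy is. On this step the coarser rule gives -68.8 kcal/mol against -68.2 kcal/mol computed: 0.6 kcal/mol apart, inside the coarser rule's margin of 1.1 kcal/mol. By the class's rule the estimate is -73.3 kcal/mol plus 4.9 kcal/mol, or -68.4 kcal/mol: a gap of 0.2 kcal/mol to the computed -68.2 kcal/mol, inside that rule's margin of 0.6 kcal/mol; here the class's rule comes nearer.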